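Start with what hangs on the reacting atoms in the drawing: `C[C:9](=O)/[CH:4]=[N:8]/C(=O)O>>[H]/[C-:4]=[N+:8](\C(=O)O)[C:9](C)=O`. The steps classed with this one are steps that start from one molecule, taken from two public data sets and computed anew; they share one pattern of bonds with it: a carbon-nitrogen bond forms and a carbon-carbon bond breaks. Membership goes by the changing bonds and by which of them share an atom, not by what else the molecule bears; the largest member has 10 non-hydrogen atoms. On the left is an open-chain imine with two carbon groups strung along it. C4 carries one hydrogen and is doubly bonded to N8. Its other neighbour is C9, the carbonyl carbon of an acetyl group, and the methyl of that acetyl group sits on C9, one atom out from the reacting three. N8 carries no hydrogen; its other substituent is a carboxylic acid group, attached through its carbon. The reacting atoms are C9, C4 and N8, in a row, with C4 in the middle. To a synthetic chemist the change reads as the acetyl group shifting from carbon to the neighbouring nitrogen: the C9-C4 bond breaks, and in the same step the C9-N8 bond forms. At the saddle point C9, C4 and N8 make a ring of three atoms. In the product N8 bears the acetyl group and the carboxylic acid group side by side, along with C4, and has a formal positive charge. C4 is left with its hydrogen and N8 as its sole neighbours, and has a formal negative charge. Barriers from the minimum at the reactant end of the path, in electronic energy, in the gas phase, on geometries optimised at B3LYP-D3(BJ)/def2-SVP. This step's barrier is 57.9 kcal/mol at B3LYP-D3(BJ)/def2-SVP and 58.8 kcal/mol at ωB97M-V/def2-TZVP: it moves by +0.9 kcal/mol. Of its class 297 steps are computed alike: for them that move has a median of -1.9 kcal/mol, and eight of ten lie between -5.2 kcal/mol and +5.7 kcal/mol: this step lies inside that span. The class moves by -1.9 kcal/mol in the median, by less than its allowance; on a single step the median may help or not; what carries over to a next step computed alike is the barrier at B3LYP-D3(BJ)/def2-SVP plus the class's median, with an allowance of 7.6 kcal/mol, as an estimate of the barrier at ωB97M-V/def2-TZVP: in the class itself that held for eight of ten or more of the steps. Taken as it is, this step's barrier at B3LYP-D3(BJ)/def2-SVP misses the one at ωB97M-V/def2-TZVP by 0.9 kcal/mol; the sum with the median, 56.0 kcal/mol, is 2.8 kcal/mol off, within the allowance; on this step the median added makes the miss larger, not smaller. This step belongs to the 297 steps counted.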